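In `N#CC[N:8]=[C:2]=[N:10]CC#N.[O:3]=[CH:7][OH:6]>>N#CC[NH:8]/[C:2](=[N:10]/CC#N)[O:3][CH:7]=[O:6]`, the bonds to be made are N8-H6 and C2-O3, and the bond to be broken is O6-H6. As drawn, from left to right, this step is an addition of a carboxylic acid to a carbodiimide over a ring of six, giving the O-acylisourea. The carbodiimide `N#CC[N:8]=[C:2]=[N:10]CC#N` has its central carbon, C2, joined by double bonds to N8 and N10, and each of these two nitrogens carries a methylene group that ends in a cyano group. The acid `[O:3]=[CH:7][OH:6]` is formic acid: its carbon, C7, bears one hydrogen, a double bond to O3 and a single bond to O6, and O6 holds H6. The oxygen that bonds to C2 is O3, the doubly bound oxygen of the acid, while H6 passes from O6 to N8. N8-C2 drops to a single bond, O3-C7 drops to a single bond, and C7-O6 rises to a double bond. In the product `N#CC/[N:10]=[C:2](/[NH:8]CC#N)[O:3][CH:7]=[O:6]`, C2 bears N8, N10 and O3, N8 bears the former H6, and C7 is a formyl carbon on O3, doubly bound to O6. Barriers from the separated molecules, in electronic energy, in the gas phase, on geometries optimised at B3LYP-D3(BJ)/def2-SVP. Between B3LYP-D3(BJ)/def2-SVP and ωB97M-V/def2-TZVP this step's barrier moves by +6.9 kcal/mol: from 2.9 kcal/mol to 9.8 kcal/mol. In its class 53 steps are computed alike, median move +6.5 kcal/mol; eight of ten moves range from +5.8 kcal/mol to +7.2 kcal/mol: this step lies inside that span. For a next step computed alike, put the ωB97M-V/def2-TZVP barrier at the B3LYP-D3(BJ)/def2-SVP barrier plus the class's median, allowance 0.7 kcal/mol: of the steps counted, eight of ten or more bear that out. The bare distance between this step's two barriers is 6.9 kcal/mol; the sum with the median, 9.4 kcal/mol, is 0.4 kcal/mol off, within the allowance. None of the 53 steps counted is this step.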